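Start with the structures as drawn. The methyl member is `C[O:5][C:2](N)(N)[CH2:8][CH:7](C)C` and the hydrogen member is `C[O:5][C:2](N)(N)[CH2:8][CH2:7]C`. In both, C2 carries two amino groups, the methoxy oxygen O5 and the methylene carbon C8. C8 is joined in turn to C7, the start of the alkyl tail.

What must happen? The labelled reaction of the methyl member is `C[O:5][C:2](N)(N)[CH2:8][CH:7](C)C>>C[O:5][CH2:8][C:2](N)(N)[CH:7](C)C`. O5 and C7 exchange places across the link between C2 and C8. C2-O5 breaks and C7-C8 breaks, while C8-O5 forms and C2-C7 forms. The reacting atoms C2, O5, C8 and C7 make up a ring of four atoms at the transition state.

Where does the change sit? It sits on C7 itself, an atom that gives up one bond and takes on another. In the hydrogen member C7 is a methylene carbon. In the methyl member one of its hydrogens is replaced by a methyl group, and C7 is a methine carbon with two methyl groups.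

What would one expect from this alone? The forecaster pictured both migrating groups bridging between C2 and C8 at the transition state. It reasoned that the bridging alkyl carbon would take on partial positive character. The forecaster argued that an extra methyl group on C7 should support such an arrangement and ease the loosening of its bond to C8. The forecaster thought that the added group would also get in the way near the two amino groups, but it expected this penalty to weigh less than the electronic help. The methyl member was therefore expected to have the lower barrier, with a moderate gap.

For the energies, the level is ωB97M-V/def2-TZVP//B3LYP-D3(BJ)/def2-SVP in the gas phase and the energies are given in electronic energy, unless something else is named; a barrier is counted from the minimum at the reactant end of the path. As to which member, the blind forecast that the methyl member would have the lower barrier holds: the barrier in electronic energy above the minimum at the reactant end of the path at ωB97M-V/def2-TZVP//B3LYP-D3(BJ)/def2-SVP in the gas phase for the methyl member, 90.1 kcal/mol, is lower than that for the hydrogen member, 91.2 kcal/mol. The blind forecast of 3.0 kcal/mol for the gap by which the methyl member would lie below the other, both barriers taken in electronic energy above the minimum at the reactant end of the path at ωB97M-V/def2-TZVP//B3LYP-D3(BJ)/def2-SVP in the gas phase, came out 1.9 kcal/mol too large, which counts as a hit. Stated from one member to the other, the barrier in electronic energy above the minimum at the reactant end of the path at ωB97M-V/def2-TZVP//B3LYP-D3(BJ)/def2-SVP in the gas phase of the methyl member lies 1.1 kcal/mol below that of the hydrogen member.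

How do the transition states look? On terms, the charges are IAO charges and the bond orders are of Wiberg's kind, in the IAO basis, at B3LYP-D3(BJ)/def2-SVP. The bond at the changed carbon comes up at once: at the transition state of the methyl member, C2-C7 is less advanced than C7-C8, and C8-C7 is further along than C2-C7 at the transition state of the hydrogen member. Against the departing oxygen, at the transition state of the methyl member, C7-C8 is less advanced than C2-O5, and C2-O5 is further along than C8-C7 at the transition state of the hydrogen member. On the position along the path, the transition state is central in both members.

What charge does the changed carbon bear? In the calculation, the charge on C7 at the transition state of the methyl member, -0.18 e, is more positive than that at the transition state of the hydrogen member, -0.35 e. For the rest, the two members are about the same in the mean share of their change in bond order that the four forming and breaking bonds have made, the charge on C8, the charge on O5, the charge on C2 and the synchronicity, all at the transition state.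

Where does the step end? At the product side, the reaction energy in electronic energy between the minima at the two ends of the path at ωB97M-V/def2-TZVP//B3LYP-D3(BJ)/def2-SVP in the gas phase for the methyl member, 4.2 kcal/mol, is higher than that for the hydrogen member, 2.8 kcal/mol.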